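The trifluoromethyl member: `FC(F)(F)[C:1]([CH:4]=[C:7]=[O:8])=[O:6].C[C:10](CF)=[O:9]>>C[C@@:10]1(CF)[O:6][C:1](C(F)(F)F)=[CH:4][C:7](=[O:8])[O:9]1`

The chloro member: `Cl[C:1]([CH:4]=[C:7]=[O:8])=[O:6].C[C:10](CF)=[O:9]>>C[C@:10]1(CF)[O:6][C:1](Cl)=[CH:4][C:7](=[O:8])[O:9]1`

The two reactions shown share their class: either one, taken from left to right as drawn, is a [4+2] cycloaddition of an alpha-oxoketene with a carbonyl compound to a 1,3-dioxin-4-one.

Common to the trifluoromethyl member and the chloro member is the carbonyl compound on the left-hand side: a ketone whose carbonyl carbon C10, double-bonded to O9, bears a methyl group and a fluoromethyl group. Its partner on that side, in each member, is the alpha-oxoketene, a chain in which the ketene carbon C7, double-bonded to O8, is joined through C4 to the carbonyl carbon C1, double-bonded to O6. The right-hand side of each member is a single molecule with a six-membered ring. That ring runs through C10, O6, C1, C4, C7 and O9, and back to C10. Two bonds are new on the right-hand side, O6-C10 and C7-O9, and every pair of atoms bonded on the left-hand side is still bonded on the right-hand side. O6-C1, C4-C7 and C10-O9 each drop to a single bond, and C1-C4 rises to a double bond. The one group changed from one member to the other is the group on C1: the trifluoromethyl group in the trifluoromethyl member, the chloro group in the chloro member. It stands on C1 on both sides, directly on an atom whose bonds change, and next to O6, one end of the new bond O6-C10.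

Which member has the lower, that is the more negative, reaction energy is said only for differences above 1.0 kcal/mol; only the level changes; the reaction energies stay electronic and in the gas phase; structures are not part of the comparison: reactants and products are those optimised at B3LYP-D3(BJ)/def2-SVP for both levels; one definition serves both members: right-hand side less left-hand side, taken between the separate, relaxed molecules of the two sides.

For the reaction energy at B3LYP/def2-SVP the calculation returns -23.5 kcal/mol for the trifluoromethyl member and -13.0 kcal/mol for the chloro member; the trifluoromethyl member's reaction energy is the lower of the two, by 10.5 kcal/mol.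

The trifluoromethyl member has a reaction energy of -29.9 kcal/mol at B3LYP-D3(BJ)/def2-SVP, the chloro member one of -19.1 kcal/mol; the difference comes to 10.8 kcal/mol, and the lower value belongs to the trifluoromethyl member.

Subtracting the trifluoromethyl member's reaction energy from the chloro member's gives the energy of a formal exchange: the chloro member's reaction forwards, the trifluoromethyl member's backwards.

On going from B3LYP/def2-SVP to B3LYP-D3(BJ)/def2-SVP the reaction energy of the trifluoromethyl member shifts by -6.4 kcal/mol, the one of the chloro member by -6.1 kcal/mol; with its sign, the difference is +10.5 kcal/mol before and +10.8 kcal/mol after the change, 0.3 kcal/mol apart.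

In this class, where 828 pairs of 470 reactions are counted, this change of level shifts a reaction energy by 5.6 kcal/mol and the difference within a pair by 0.5 kcal/mol, median sizes; in eight pairs out of ten the difference changes by at most 1.1 kcal/mol; of 572 pairs with a lower member at B3LYP/def2-SVP, that member is still the lower at B3LYP-D3(BJ)/def2-SVP in 503, the other one in 1, and the call is too close in 68; this pair was itself counted for the class.

If a pair is a new one of this class, no correction is applied: the difference at B3LYP/def2-SVP is taken over at B3LYP-D3(BJ)/def2-SVP, and eight times out of ten that misses by 1.1 kcal/mol or less; the lower member stays the lower in 503 of 572 pairs that can be ranked; one reaction energy alone shifts by 5.6 kcal/mol in the median, at least double the 0.5 kcal/mol of a difference; whether either level is right in itself, these counts do not say.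

The rule, applied to this pair, misses by 0.3 kcal/mol, within the 1.1 kcal/mol allowed; the ranking is the same both times: the trifluoromethyl member lies lower at B3LYP/def2-SVP and at B3LYP-D3(BJ)/def2-SVP.

How often such an estimate holds was counted on some computed cases of the class; for further cases it may hold less often.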